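Notes on this one, starting from the drawing, with the groups at the reacting atoms in `C=[CH:2][N:4](C)/[N:6]=[CH:7]\C>>C=[CH:2]/[N+:6](=[CH:7]/C)[N-:4]C`: on the left N4 carries a methyl group and a vinyl group, attached through C2, and its neighbour N6 is double-bonded to C7, which carries a methyl group and one hydrogen. A carbon-nitrogen bond forms and a carbon-nitrogen bond breaks: this pattern the step shares with the other members of its class, steps that start from one molecule, all from two public data sets, all recomputed at one level. The sorting looks at the changing bonds and at which of them share an atom, at nothing beyond in the molecule; the members hold up to 9 non-hydrogen atoms. The reactant is an uncharged open-chain hydrazone of seven non-hydrogen atoms, with a single bond joining its two nitrogens. C2 is the inner carbon of the vinyl group: it has one hydrogen, a double bond to the methylene end, and its single bond to N4. N6 has no hydrogen, and its bonds go to N4 and C7 alone. In the reactant C2 stands two bonds away from N6, with N4 between them. C2-N6 forms, N4-C2 breaks, and both changes sit at C2. One molecule goes in and one comes out, an isomer of the reactant. What is new in the product `C=[CH:2]/[N+:6](=[CH:7]/C)[N-:4]C` is the C2-N6 bond: N6 now bears the vinyl group and a formal positive charge, while N4, with its methyl group as the one carbon substituent, bears a formal negative charge. The two barriers told here count from the minimum at the reactant end of the path; in this class one molecule passes through the saddle point; all at B3LYP-D3(BJ)/def2-SVP, geometries and harmonic frequencies too, as an ideal gas at 298.15 K and 1 atm. Zero-point energy, thermal enthalpy and entropy all change on the way up; the first two changes, and minus the temperature times the third, make the electronic barrier a free energy of activation. For this step the calculation gives 72.3 kcal/mol in electronic energy and 69.8 kcal/mol in free energy: its correction is -2.5 kcal/mol. Counted over 49 of the class's steps, the correction has a median of -1.8 kcal/mol; the middle four fifths reach from -3.2 kcal/mol to -1.0 kcal/mol; the step told here lies inside that range. The rule to carry over: electronic barrier less 1.8 kcal/mol gives the barrier in free energy, within 1.4 kcal/mol for at least four in five counted steps. On this step the rule predicts 70.5 kcal/mol, the calculation finds 69.8 kcal/mol, 0.7 kcal/mol away, inside the margin.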